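The bonds that have to be made and broken carry their atom labels in the reaction `C[S@:9](=[O:3])[C@:7]1(c2cccnc2)CCC[CH2:2]1>>C[S:9][OH:3].c1cncc([C:7]2=[CH:2]CCC2)c1`. The step drawn here, read from left to right, is a sulfoxide syn elimination. H2-O3 is the one new bond, and H2-C2 and C7-S9 are the two that break. In the reactant, S9 bears a methyl group, O3 and C7. C7 is a member of a five-membered carbocycle; it also carries a pyridine ring, joined through a ring carbon meta to the ring nitrogen, and it has no hydrogen of its own. C2, a ring neighbour of C7, is a methylene carbon, and H2 is one of its two hydrogens. S9 is drawn as a stereocentre; C7 has a stereo mark only because the label on C2 tells its otherwise identical ring arms apart. C2-C7 rises to a double bond, and O3-S9 drops to a single bond. One product is methanesulfenic acid, with a methyl group on S9 and a hydroxyl group, made up of O3 and the former H2, on the same sulfur. The other is a cyclopentene with the pyridine ring on C7 and a single hydrogen on C2. Every barrier is taken from the reactant at its lowest located minimum; no structure was relaxed in a solvent model: each such model acts on the gas-phase geometries as they are; the level is B3LYP-D3(BJ)/def2-SVP throughout, and the kind of energy is electronic. In the gas phase this step's barrier is 21.3 kcal/mol; in a conductor-like polarizable continuum model of acetonitrile it is 23.1 kcal/mol; that makes a shift of +1.8 kcal/mol. Across the 106 steps counted in this class, the same change of medium shifts the barrier by +2.0 kcal/mol in the median, and by +0.8 kcal/mol to +3.0 kcal/mol in eight of ten; this step, itself counted, lies within that span. If a further step of this class is in question, add 2.0 kcal/mol to its barrier in the gas phase to estimate the one in the conductor-like model of acetonitrile, plus or minus 1.2 kcal/mol (so far does the span reach from its median); the margin tells how well the one medium's barrier can stand in for the other's, nothing on the continuum model's accuracy; at 1.2 kcal/mol the margin is over half of the median's 2.0 kcal/mol: the rule says which way the barrier shifts rather than how far. This step's barrier by the rule is 21.3 kcal/mol plus 2.0 kcal/mol, which is 23.3 kcal/mol; in the conductor-like model of acetonitrile the calculation finds 23.1 kcal/mol, a distance of 0.2 kcal/mol, inside the margin; with nothing added the gap would be 1.8 kcal/mol. This step's gas-phase barrier is better taken from ωB97M-V/def2-TZVP, which on the same geometries gives 36.1 kcal/mol.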